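`COC(OC)[C:7](=[O:10])[CH:1]=[C:9]=[O:6].C[C:2]#[C:4]C`

You have two bonds to make here, O10-C2 and C9-C4, and none to break, in the reaction `COC(OC)[C:7](=[O:10])[CH:1]=[C:9]=[O:6].C[C:2]#[C:4]C>>COC(OC)[c:7]1[o:10][c:2](C)[c:4](C)[c:9](=[O:6])[cH:1]1`. The step drawn here, read from left to right, is a [4+2] cycloaddition of an alpha-oxoketene with an alkyne to a 4H-pyran-4-one. Start with the left-hand molecule, `COC(OC)[C:7](=[O:10])[CH:1]=[C:9]=[O:6]`. C7 carries a carbon with two methoxy groups and is doubly bonded to O10. Its other neighbour is C1, which is doubly bonded to C9, and C9 is doubly bonded to O6. So you can trace a chain of four atoms, O10, C7, C1 and C9, with an oxygen at one end and a carbon at the other. In the second molecule, `C[C:2]#[C:4]C`, C2 and C4 are joined by a triple bond, and each carries a methyl group. Now join the ends: O10 goes to C2, and C9 goes to C4. The product, `COC(OC)c1cc(=O)c(C)c(C)o1`, has a ring of six atoms.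

The drawing asks for other changes too. C7-C1 rises to a double bond. O10-C7 drops to a single bond. C1-C9 drops to a single bond. The triple bond C2-C4 becomes a double bond.

You need two conventions for what comes next. Unless something else is named, an energy here is an electronic energy at B3LYP-D3(BJ)/def2-SVP in the gas phase, and a barrier is counted from the complex of the two partners. By bond order is meant the Wiberg bond order in the IAO basis.

Now follow the path, and keep your eye on O10 and C2 on one side and on C9 and C4 on the other. 26% into the stretch of the path in which the bonds change, the electronic energy at B3LYP-D3(BJ)/def2-SVP in the gas phase stands at 20.7 kcal/mol above the complex of the two partners; O10-C2 is 2.40 Å long (bond order 0.08), C9-C4 is 2.08 Å long (0.30). Where, on the way of O10-C2 and C9-C4, does the transition state lie? The transition state lies at 34% of the stretch of the path in which the bonds change. Which of the two new bonds, O10-C2 or C9-C4, has come further there? At the transition state, O10-C2 is less advanced than C9-C4. How far have O10-C2 and C9-C4 come by then? The two forming bonds have made 26% of their change in bond order at the transition state, on average: by that measure (under 40% early, over 60% late) it is early; where it lies on the way, in per cent of the stretch, is another measure. How high is the barrier to forming C9-C4 and O10-C2? The calculation gives a barrier in electronic energy above the complex of the two partners at B3LYP-D3(BJ)/def2-SVP in the gas phase that comes to 21.6 kcal/mol. Beside it stands a barrier in electronic energy above the complex of the two partners at ωB97M-V/def2-TZVP//B3LYP-D3(BJ)/def2-SVP in the gas phase that comes to 27.5 kcal/mol.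

Now look again at O10-C2 and C9-C4. 50% into the stretch of the path in which the bonds change, the electronic energy at B3LYP-D3(BJ)/def2-SVP in the gas phase stands at 18.4 kcal/mol above the complex of the two partners; O10-C2 is 2.21 Å long (bond order 0.29), C9-C4 is 1.70 Å long (0.69). The point at 50% of that stretch is not the path's end: its energy stands 71.4 kcal/mol above the minimum at the product end of the path. Overall you have a -53.0 kcal/mol reaction energy in electronic energy between the minima at the two ends of the path at B3LYP-D3(BJ)/def2-SVP in the gas phase.

Do O10-C2 and C9-C4 change together or one after the other? Along the path O10-C2 lags behind C9-C4. At what point is each new bond half changed? C9-C4 is half changed at 40% of the stretch of the path in which the bonds change, and O10-C2 is half changed at 66% of that stretch. Along the path the bonds change in one stage.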